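Start with what you can read off the drawings. The two molecules are `O=[N+]([O-])c1ccc([C:7]#[N+:8][CH2-:1])cc1` and `CS[C:5]#[CH:4]`. Take the labelled atoms of the nitro compound in turn. C1 is a methylene end with a formal negative charge. It is bonded to N8, which bears a formal positive charge and is triply bonded to C7. C7 carries a benzene ring, and that ring has a nitro group at the para position. The other molecule has a triple bond between C4 and C5. C5 carries the methylthio group, with the sulfur bonded directly to it, and C4 carries only a hydrogen.

What can join to what? C1 and C7 are the two ends of a chain of three atoms, and C4 and C5 are the two ends of a chain of two atoms. Join end to end and you close a ring of five atoms. Each end of one chain can meet either end of the other, so there is a fork with two ways of pairing.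

One path goes by the name substituted carbon at unsubstituted carbon: `O=[N+]([O-])c1ccc([C:7]#[N+:8][CH2-:1])cc1.CS[C:5]#[CH:4]>>CS[C:5]1=[CH:4][C:7](c2ccc([N+](=O)[O-])cc2)=[N:8][CH2:1]1`. Here C7-C4 forms and C1-C5 forms, which gives `CSC1=CC(c2ccc([N+](=O)[O-])cc2)=NC1`. The other path goes by the name substituted carbon at substituted carbon: `O=[N+]([O-])c1ccc([C:7]#[N+:8][CH2-:1])cc1.CS[C:5]#[CH:4]>>CS[C:5]1=[CH:4][CH2:1][N:8]=[C:7]1c1ccc([N+](=O)[O-])cc1`. Here C7-C5 forms and C1-C4 forms, which gives `CS[C:5]1=[CH:4][CH2:1][N:8]=[C:7]1c1ccc([N+](=O)[O-])cc1`. Both products have a five-membered ring with a double bond between C7 and N8 and another between C4 and C5. What tells them apart is the neighbour of C5 in the ring: C1 on the one path, C7 on the other.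

What would you expect from the structures alone? The forecaster reasoned that C1 would be the nucleophilic end of the three-atom chain and C7 its electrophilic end, but was probably mistaken, since in a nitrile ylide like this one the nucleophilic end is usually the nitrile carbon, C7. It reasoned that the sulfur on C5 would make C4 the nucleophilic carbon of the triple bond and C5 the place where a nucleophile adds. The forecaster expected that C1 would pair with C5 and C7 with C4, since the polarities it had assumed would match. It thought that the opposite pairing would work against the charge transfer. It also thought that each substituted atom would prefer an unsubstituted partner. The forecaster expected that the substituted carbon at unsubstituted carbon path would have the lower barrier by a clear but moderate gap.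

Unless something else is named, an energy here is an electronic energy at ωB97M-V/def2-TZVP on geometries from B3LYP-D3(BJ)/def2-SVP in the gas phase and a barrier is counted from the separated molecules. The blind forecast that the substituted carbon at unsubstituted carbon path would have the lower barrier does not hold: the barrier in electronic energy above the separated molecules at ωB97M-V/def2-TZVP//B3LYP-D3(BJ)/def2-SVP in the gas phase on the substituted carbon at unsubstituted carbon path, 5.4 kcal/mol, is higher than that on the substituted carbon at substituted carbon path, 4.2 kcal/mol. As to the size of the gap, the blind forecast of 3.0 kcal/mol for the gap by which the substituted carbon at unsubstituted carbon path would lie below the other, both barriers taken in electronic energy above the separated molecules at ωB97M-V/def2-TZVP//B3LYP-D3(BJ)/def2-SVP in the gas phase, came out 4.2 kcal/mol too large.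

How do the two paths stand once you set one barrier against the other? In the calculation, the barrier in electronic energy above the separated molecules at ωB97M-V/def2-TZVP//B3LYP-D3(BJ)/def2-SVP in the gas phase of the substituted carbon at unsubstituted carbon path lies 1.2 kcal/mol above that of the substituted carbon at substituted carbon path. The substituted carbon at substituted carbon path is favoured over the substituted carbon at unsubstituted carbon path, of the paths computed.

What do the two transition states have in common, and where do they part? Both contain a ring of five reacting atoms: C1, N8, C7 and the two carbons of the old triple bond. Before you look at any charges, take note of the convention: the bond orders are of Wiberg's kind, in the IAO basis and the charges are IAO charges, at B3LYP-D3(BJ)/def2-SVP. How far along is each saddle point? The transition state is early in both paths. The two paths are about the same in the mean share of their change in bond order that the two forming bonds have made, the charge on C1 and the synchronicity, all at the transition state.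

Where can you look for a difference? Try the atoms that the new bonds join. Take C7, the carbon with the ring on it. The charge on C7 at the transition state of the substituted carbon at substituted carbon path, 0.05 e, is more negative than that at the transition state of the substituted carbon at unsubstituted carbon path, 0.09 e. Next, take the carbons of the old triple bond. One path shows -0.22 e on C5 at the transition state of the substituted carbon at substituted carbon path and -0.28 e on C4. The other path shows -0.24 e on C5 at the transition state of the substituted carbon at unsubstituted carbon path and -0.26 e on C4.

Turn now to the two products. The reaction energy in electronic energy between the separate, relaxed molecules of the two sides at ωB97M-V/def2-TZVP//B3LYP-D3(BJ)/def2-SVP in the gas phase on the substituted carbon at unsubstituted carbon path, -101.1 kcal/mol, is lower than that on the substituted carbon at substituted carbon path, -98.0 kcal/mol. What about the method that supplied the geometries? The barrier in electronic energy above the separated molecules at B3LYP-D3(BJ)/def2-SVP in the gas phase on the substituted carbon at substituted carbon path, 1.4 kcal/mol, and that on the substituted carbon at unsubstituted carbon path, 1.8 kcal/mol, are about the same.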